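In `C1C[N+:5]([O-:3])=[CH:6]C1.C/[CH:4]=[N:2]/C>>C[C@H:4]1[C@@H:6]2CCC[N:5]2[O:3][N:2]1C`, the bonds to be made are C6-C4 and O3-N2. The step drawn here, read from left to right, is a 1,3-dipolar cycloaddition of a nitrone to an imine. This way round is one of two ways in which these two partners could add; calculation alone does not settle which way such partners take in an experiment. The nitrone `C1C[N+:5]([O-:3])=[CH:6]C1` is a five-membered ring in which N5, with a formal positive charge, carries O3, with a formal negative charge, and is double-bonded to C6. C6 bears one hydrogen and a ring methylene group. The imine `C/[CH:4]=[N:2]/C` has a double bond between C4 and N2; C4 bears one hydrogen and a methyl group, and N2 bears a methyl group. C6-C4 joins the carbon end of the nitrone to the imine carbon, and O3-N2 joins the nitrone oxygen to the imine nitrogen. C6-N5 drops to a single bond, and C4-N2 drops to a single bond. Both formal charges are gone in the product `C[C@H:4]1[C@@H:6]2CCC[N:5]2[O:3][N:2]1C`, where N5, O3, N2, C4 and C6 make up a new five-membered ring that shares the C6-N5 bond with the original ring. C4 and C6 are stereocentres there, each drawn with a defined configuration and bearing one hydrogen. Each barrier stands above the separated molecules; no structure was relaxed in a solvent model: each such model acts on the gas-phase geometries as they are; all barriers rest on electronic energies from B3LYP-D3(BJ)/def2-SVP. The barrier of this step is 23.4 kcal/mol in a conductor-like polarizable continuum model of acetonitrile, 23.0 kcal/mol in the SMD (solvation model based on density) continuum model of acetonitrile, and the shift is -0.4 kcal/mol. With 65 steps of this class counted, eight of ten shifts lie from -1.7 kcal/mol to -0.6 kcal/mol, around a median of -1.1 kcal/mol; this step is not one of the counted; it lies above that span; like most steps that carry a note of their own, this step was left out of the count. Where a further step of this class comes in, the barrier in the SMD model of acetonitrile is estimated as the one in the conductor-like model of acetonitrile less 1.1 kcal/mol, in most cases within 0.6 kcal/mol, the farthest that the span runs from its median; the margin is on the shift alone, not on how true either model is; at 0.6 kcal/mol the margin is over half of the median's 1.1 kcal/mol: the rule says which way the barrier shifts rather than how far. With this step's own numbers the rule reads 23.4 kcal/mol less 1.1 kcal/mol, or 22.3 kcal/mol, beside 23.0 kcal/mol computed in the SMD model of acetonitrile; the two lie 0.7 kcal/mol apart, outside the margin; had nothing been taken off, only 0.4 kcal/mol would lie between the two: this step is served better without the rule.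

How often such an estimate holds was counted on some computed cases of the class; for further cases it may hold less often.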